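`C/[CH:2]=[N+:3](/C)[O-:5].FC(F)(F)[C:9]#[CH:6]`

The ring to watch has five atoms, C2, N3, O5, C6 and C9, three from one molecule and two from the other: `C/[CH:2]=[N+:3](/C)[O-:5].FC(F)(F)[C:9]#[CH:6]>>C[C@@H:2]1[N:3](C)[O:5][CH:6]=[C:9]1C(F)(F)F`. The three-atom part is a nitrone. C2 is double-bonded to N3 and carries a methyl group and one hydrogen; N3 carries a second methyl group and a formal plus charge, and it is bonded to O5, which bears the formal minus charge. The two-atom part is a terminal alkyne: C9 and C6 share the triple bond, C9 bears the trifluoromethyl group and C6 bears one hydrogen. Two bonds form: C2-C9 joins the methyl-bearing carbon of the nitrone to the alkyne carbon with the trifluoromethyl group, and O5-C6 joins the oxygen to the alkyne's hydrogen-bearing end. C2-N3 drops to a single bond, and C9-C6 drops to a double bond. The product holds a new, neutral five-membered ring in which the oxygen and the nitrogen are neighbours. In it C2 is a stereocentre, and the formal charges on N3 and O5 are gone.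

For this reaction's class there is a card (the numbers of one class's reactions, counted together), made from 43 reactions that we computed ourselves; as drawn, each is a 1,3-dipolar cycloaddition of a nitrone to an alkyne; all of them pair a nitrone with a terminal alkyne; the card takes, of each reaction, the path that bonds the substituted carbon of the alkyne to the carbon end of the dipole. The card's members are told apart by the group on the nitrone's carbon and the group on the triple bond; no other drawn feature differs among them. The level is ωB97M-V/def2-TZVP//B3LYP-D3(BJ)/def2-SVP in the gas phase, the energies are electronic, and a barrier counts from the separated molecules. Half of the card's barriers lie under 9.8 kcal/mol, half over it; the middle eight tenths reach from 7.8 kcal/mol to 16.5 kcal/mol. Tried on its own members, each left out in turn, the median of the others misses the calculated barrier by 2.6 kcal/mol on the mean; 53% of these estimates lie within two kcal/mol. For this reaction the estimate, the median of the other members, is 9.9 kcal/mol. Calculated, this reaction's barrier is 7.7 kcal/mol. Of the card's barriers eight in ten fill a range, and this one lies at its lower edge, within 0.1 kcal/mol of that end. The estimate came out 2.2 kcal/mol too high, a miss about as large as the card's mean error of 2.6 kcal/mol. At the saddle point, for C2-C9 eight of ten of the card's reactions have 2.22 Å to 2.32 Å, the card estimates 2.25 Å, and the calculation gives 2.29 Å; for O5-C6 eight of ten of the card's reactions have 1.95 Å to 2.09 Å, the card estimates 2.02 Å, and the calculation gives 2.04 Å.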